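How high is the climb when the cyclohexyl radical joins this substrate? Let us put the step on the board: `C/C=C/CCC(=O)O[C@H]1C=CC2=CC(=O)[C@H]([C:3](C(=O)O)=[CH2:7])C[C@]2(C)[C@H]1C.C1CC[CH:5]CC1>>C/C=C/CCC(=O)O[C@H]1C=CC2=CC(=O)[C@H]([C:3](C(=O)O)[CH2:7][CH:5]3CCCCC3)C[C@]2(C)[C@H]1C`. In kind, the step is an attack of a carbon radical on the methylene end of an alkene that bears a carbonyl group.

We begin with what the drawing tells us. One bond forms, C7-C5, and no bond breaks outright. C5 is the radical carbon of the six-membered ring, and it carries one hydrogen and two ring carbons. C7 is the methylene carbon, with two hydrogens, and it is doubly bonded to C3. C3 carries a carboxylic acid group and a ring carbon, and that ring carbon is bonded to the ketone carbon of the ring. On the right-hand side C7-C3 drops to a single bond, and C3 is now the radical carbon. The ester side chain and the other double bonds are drawn unchanged on both sides.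

Two questions about geometry come next. How far apart are the two joining carbons at the transition state? And how much has the old double bond stretched there? For the joining carbons, the computation returns C7-C5 measuring 2.34 Å at the saddle point, beside C7-C5 at 1.55 Å at the product end of the path. For the old double bond, our three pictures give C7-C3 at 1.33 Å at the path's reactant end, a C7-C3 distance of 1.35 Å at the saddle and a C7-C3 distance of 1.49 Å at the product end of the path.

Now we turn to energy: the measure is gas-phase electronic energy, from the complex of both partners. A neural network potential named OrbMol v2 yielded both energies and geometries. So how high is the climb? The calculation arrives at a barrier of 2.2 kcal/mol. And where does the step finish? For the whole step we have a reaction energy that comes to -28.5 kcal/mol between the minima at either end. The barrier is counted from one conformer and arrangement of the partners, and a lower one may exist. The potential was fitted to ωB97M-V with def2-TZVPD.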